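Which bonds change in the step `Br[C:5]#[N+:7][O-:2].FC(F)[C:4](C1CC1)=[O:8]>>FC(F)[C@@:4]1(C2CC2)[O:2][N:7]=[C:5](Br)[O:8]1`, how far have they come at the transition state, and how high is the barrier?

C5 carries a bromine atom and a triple bond to N7. N7 bears the formal positive charge and is bonded to O2, which bears the formal negative charge. C4 is the carbonyl carbon, double-bonded to O8, and it carries a cyclopropyl ring and a difluoromethyl group. The step drawn here, read from left to right, is a 1,3-dipolar cycloaddition of a nitrile oxide to a carbonyl group. Partner A is `[O-:2][N+:7]#[C:5]Br`, which bears O2, C5 and N7, and partner B is `[O:8]=[C:4](C(F)F)C1CC1`, which bears C4 and O8.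

Two bonds form, C5-O8 and O2-C4, and they close a ring of five atoms: C4, O2, N7, C5 and O8. The drawn product has a double bond at C5-N7 and a single bond at O8-C4.

How long are the new bonds at the transition state, and is one further on than the other? The optimised saddle point shows a single imaginary frequency of 407i cm-1, and its forming bonds span 1.97 Å for C5-O8 and 2.13 Å for O2-C4 at the transition state. Bond orders are Wiberg bond orders in the IAO basis and charges are IAO charges, at B3LYP-D3(BJ)/def2-SVP. The bond order of C5-O8 at the transition state, 0.30, and that of O2-C4, 0.28, are about the same, and O2-C4 and C5-O8 are about equally far along at the transition state. The two forming bonds have made 29% of their change in bond order on average at the transition state, and this is an early transition state. The path has a single stage.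

Which partner gives electrons? Partner A has given up 0.05 e of charge at the transition state, and partner B has taken up 0.05 e of charge at the transition state.

The setting, unless another is named: free energy (low modes after Grimme, 1 M), ωB97M-V/def2-TZVP//B3LYP-D3(BJ)/def2-SVP, the gas phase, with a barrier measured from the separated molecules. What does it cost to bend each partner into shape? The electronic distortion energy of partner A at B3LYP-D3(BJ)/def2-SVP in the gas phase, 21.9 kcal/mol, is larger than that of partner B, 5.8 kcal/mol. Against this cost stands an electronic interaction energy of -19.3 kcal/mol between the two distorted partners at the transition state at B3LYP-D3(BJ)/def2-SVP in the gas phase.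

How high is the barrier? The calculation gives a barrier of 21.8 kcal/mol in free energy (low modes after Grimme, 1 M) above the separated molecules at ωB97M-V/def2-TZVP//B3LYP-D3(BJ)/def2-SVP in the gas phase. Where does the step end? Its end comes with a reaction energy of -29.1 kcal/mol in free energy (low modes after Grimme, 1 M) between the separate, relaxed molecules of the two sides at ωB97M-V/def2-TZVP//B3LYP-D3(BJ)/def2-SVP in the gas phase.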